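Faced with `COC(C)(C)C[CH2:6][CH2:7][NH2:2]>>[NH2+:2]=[CH-:7].COC(C)(C)C[CH3:6]`, the forecaster thought of the reverse of a carbene inserting into a carbon-hydrogen bond. The drawing is quick to read. C7 sits at the end of the chain and carries N2 and H7, and it is joined to C6. In the step, C7-C6 breaks and C7-H7 breaks, while C6-H7 forms. That moves H7 from C7 to C6. C6 ends up as a methyl group on the long fragment, and the far end of that chain, with its methoxy group on a quaternary carbon, stays as drawn on both sides. The small fragment is left with just C7 and N2, drawn with a plus charge on N2 and a minus charge on C7, and C7-N2 rises to a double bond.

The forecaster reasoned that the lone pair on N2 should feed the empty orbital at C7. That donation should make this carbene much easier to reach than a bare one. Even so, it reasoned that the trade of bonds should leave the step strongly uphill. The way back would be an insertion by a stabilised carbene, and that insertion should need only a small barrier of its own. The forecaster concluded that the forward barrier should equal the reaction energy plus that small extra. A step this uphill was expected to pass through a transition state that looks like the products. The forecaster pictured C7-C6 stretched a long way. It pictured H7 in transit between the two carbons and clearly detached from C7. The forecaster judged the transition state to be late.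

Start with the cost of the whole change. Barriers are counted from the minimum at the reactant end of the path; unless something else is named they are given in electronic energy, in the gas phase, at ωB97M-V/def2-TZVP//B3LYP-D3(BJ)/def2-SVP. The complete fragmentation costs a 50.3 kcal/mol reaction energy in electronic energy between the minima at the two ends of the path at ωB97M-V/def2-TZVP//B3LYP-D3(BJ)/def2-SVP in the gas phase. Now the top of the climb, a true saddle point with a single imaginary frequency of 1051i cm-1. On the geometries optimised at B3LYP-D3(BJ)/def2-SVP, the saddle point's and those of the minima on both sides, the barrier in electronic energy above the minimum at the reactant end of the path in the gas phase comes to 73.6 kcal/mol at B3LYP-D3(BJ)/def2-SVP, 79.8 kcal/mol at M06-2X/def2-TZVP and 79.7 kcal/mol at ωB97M-V/def2-TZVP. The blind forecast of 82.0 kcal/mol for the barrier in electronic energy above the minimum at the reactant end of the path at ωB97M-V/def2-TZVP//B3LYP-D3(BJ)/def2-SVP in the gas phase came out 2.3 kcal/mol too high. At this level the barrier for the way back, the forward barrier minus the reaction energy, is larger than the small one the forecaster expected.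

Take the hydrogen on C7 now. The two ends of this comparison are C7-H7 measuring 1.10 Å at the reactant end of the path and C7-H7 measuring 1.20 Å at the transition state. The forecast of 1.38 Å for C7-H7 came out 0.18 Å too long. For the carbon-carbon bond that has to break, the optimised structures give C7-C6 measuring 1.54 Å at the reactant end of the path and C7-C6 measuring 2.32 Å at the transition state. The forecast of 2.25 Å for C7-C6 came out 0.07 Å too short, which counts as a hit. On the receiving carbon stand C6-H7 measuring 1.49 Å and C6-H7 measuring 1.10 Å at the product end of the path.

What moves in the motion across the saddle point? Of the stretching of the three forming and breaking bonds in the imaginary mode, C6-H7 makes up 81%. For the heavy atoms, of the stretching of the three forming and breaking bonds in the imaginary mode, C7-C6 makes up 1%.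

Lengths tell one part of the story, and electron counts tell another. Bond orders are Wiberg bond orders in the IAO basis and charges are IAO charges, at B3LYP-D3(BJ)/def2-SVP. The three bonds around H7 and the two carbons carry a C7-H7 bond order of 0.66 at the transition state, a C7-C6 bond order of 0.53 and a C6-H7 bond order of 0.28. The bond to nitrogen shows a C7-N2 bond order of 1.35. Charge sits on both carbons. C7 shows -0.12 e on C7 at the reactant end of the path and -0.27 e on C7 at the transition state. C6 shows -0.25 e on C6 at the reactant end of the path and -0.36 e on C6 at the transition state.

How far has each bond come at the top? C7-H7 has covered 30% of the way to its product bond order, and C6-H7 has covered 29% of the way to its product bond order. C7-C6 has covered 47% of the way to its product bond order. On average the three forming and breaking bonds stand at 35% of their change in bond order. The blind forecast that the transition state would be late does not hold: the saddle point is early.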